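The ring of atoms in which the bonds change can be read off the reaction as drawn, `C[C:5]#[N+:2][O-:9].C1COC([C:7]#[N:1])O1>>C[c:5]1[n:2][o:9][c:7](C2OCCO2)[n:1]1`. It has five atoms: C5, N2 and O9 come from `C[C:5]#[N+:2][O-:9]`, and C7 and N1 come from `[N:1]#[C:7]C1OCCO1`. The step drawn here, read from left to right, is a 1,3-dipolar cycloaddition of a nitrile oxide to a cyano group. C5 and O9 are the two ends of a three-atom unit, and C7 and N1 are the two atoms of the cyano group. Two new bonds close the ring: C5-N1 forms, and O9-C7 forms. C5-N2 and N1-C7 are both drawn as triple bonds on the left, and on the right both stand in the new ring. N1 bridges C5 and C7 on one side of that ring, and N2 and O9 do so on the other. The formal charges on N2 and O9 are gone in the product as drawn. The methyl group stays on C5. The substituent on C7 is a ring with two oxygen atoms, and it passes unchanged into the product.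

Three questions stand open. How high is the barrier on the way to this ring? How much does that number move when the method for the energy changes and the structures stay fixed? And where does the step end in energy?

An energy needs a convention before it means anything: unless something else is named, an energy here is an electronic energy at ωB97M-V/def2-TZVP on geometries from B3LYP-D3(BJ)/def2-SVP in the gas phase and a barrier is counted from the separated molecules. In these terms the step has a barrier that comes to 11.7 kcal/mol in electronic energy above the separated molecules at ωB97M-V/def2-TZVP//B3LYP-D3(BJ)/def2-SVP in the gas phase. That number is one of several correct ones for a single saddle point. The structures can stay while the method for the energy is exchanged. Level after level on the same structures (the saddle point and the minima on both sides, from B3LYP-D3(BJ)/def2-SVP), the barrier in electronic energy above the separated molecules in the gas phase reads 9.2 kcal/mol at B3LYP-D3(BJ)/def2-SVP, 13.4 kcal/mol at M06-2X/6-311+G(d,p), 13.3 kcal/mol at ωB97X-D/6-311+G(d,p), 12.5 kcal/mol at ωB97X-D/def2-SVP and 11.7 kcal/mol at ωB97M-V/def2-TZVP. The level that supplied the geometries serves as the reference for each shift. Taking the first alternative, set against B3LYP-D3(BJ)/def2-SVP, M06-2X/6-311+G(d,p)//B3LYP-D3(BJ)/def2-SVP raises the barrier, counted from the separated molecules, by 4.2 kcal/mol; both barriers are in electronic energy in the gas phase. The next two shifts belong to one functional with two basis sets. In the first of these, set against B3LYP-D3(BJ)/def2-SVP, ωB97X-D/6-311+G(d,p)//B3LYP-D3(BJ)/def2-SVP raises the barrier, counted from the separated molecules, by 4.1 kcal/mol; both barriers are in electronic energy in the gas phase. In the second, set against B3LYP-D3(BJ)/def2-SVP, ωB97X-D/def2-SVP//B3LYP-D3(BJ)/def2-SVP raises the barrier, counted from the separated molecules, by 3.3 kcal/mol; both barriers are in electronic energy in the gas phase.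

Where does the step lead? The step shows a reaction energy of -49.7 kcal/mol in electronic energy between the minima at the two ends of the path at B3LYP-D3(BJ)/def2-SVP in the gas phase. The same step has a reaction energy of -55.2 kcal/mol in electronic energy between the minima at the two ends of the path at ωB97M-V/def2-TZVP//B3LYP-D3(BJ)/def2-SVP in the gas phase.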